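In `Br[C:5](=[CH2:8])[CH:9]=[O:7].CO[C:2](OC)=[CH2:1]>>CO[C:2]1(OC)[CH2:8][C:5](Br)=[CH:9][O:7][CH2:1]1` two new bonds have to be made, C8-C2 and O7-C1. As drawn, from left to right, this step is a hetero-Diels-Alder reaction of a heterodiene with an alkene. The heterodiene `[CH2:8]=[C:5](Br)[CH:9]=[O:7]` is an unsaturated aldehyde: its chain of four heavy atoms runs from the methylene end C8 through C5, which carries the bromine atom, and the aldehyde carbon C9, which carries one hydrogen, to the carbonyl oxygen O7. The alkene `[CH2:1]=[C:2](OC)OC` has a methylene end, C1, and a second carbon, C2, which carries two methoxy groups. The new bond C8-C2 joins the methylene end of the heterodiene to the carbon with the methoxy groups. The new bond O7-C1 joins the carbonyl oxygen to the methylene end of the alkene. The two molecules are joined at two points, so a ring closes. The product `CO[C:2]1(OC)[CH2:1][O:7][CH:9]=[C:5](Br)[CH2:8]1` is one molecule with a six-membered ring of five carbon atoms and one oxygen atom, in the order O7, C1, C2, C8, C5, C9. C8-C5 drops to a single bond, C9-O7 drops to a single bond and C2-C1 drops to a single bond. C5-C9 rises to a double bond. One set of geometries, optimised at B3LYP-D3(BJ)/def2-SVP, serves both levels; reaction energies are differences between the separate, relaxed molecules of the two sides; electronic energies in the gas phase are used throughout. For this step the calculation gives a reaction energy of -21.9 kcal/mol at B3LYP/def2-SVP and of -29.6 kcal/mol at B3LYP-D3(BJ)/def2-SVP; the shift is -7.7 kcal/mol. In this class, with 174 steps counted, the same change of level shifts the reaction energy by -6.8 kcal/mol in the median, by -8.8 kcal/mol to -5.6 kcal/mol in eight of ten; this step, one of those counted, lies inside that span. For a further step of this class, take 6.8 kcal/mol off the value at B3LYP/def2-SVP, and the result estimates that step's reaction energy at B3LYP-D3(BJ)/def2-SVP, usually to within 2.0 kcal/mol, that span's farthest reach from its median; such a margin covers the move from one level to the other and says nothing of the error left at the second. For this step the rule yields -21.9 kcal/mol less 6.8 kcal/mol, that is -28.7 kcal/mol; the value computed at B3LYP-D3(BJ)/def2-SVP is -29.6 kcal/mol, 0.9 kcal/mol away, inside the margin.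

How often such an estimate holds was counted on some computed cases of the class; for further cases it may hold less often.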